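Step to work through: `CC(C)Cc1cc[c:1](-[c:3]2[n:6][o:8][c:9](=O)[o:7]2)s1>>CC(C)Cc1cc[c:1]([N:6]=[C:3]=[O:7])s1.O=[C:9]=[O:8]`.

The forecaster's first thought on seeing this ring was that N6-O8 should be the weak trigger. The forecaster reasoned that N6 would turn electron-poor as that bond stretched and that C1 would shift from C3 to N6. The forecaster expected the thienyl ring to stabilise positive charge at C1 during that shift, and that should ease the migration. The forecaster concluded that the weak bond and the able migrating group should keep the barrier down. The forecaster pictured C1-N6 as still open at the transition state, with the migration begun and unfinished. The forecaster expected C9-O7 to need only a moderate stretch before the departing fragment was on its way. The forecaster judged that the geometry would lie between reactant and product and that the transition state would be central.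

Back to what the drawing itself gives. The reactant has a five-membered ring of C3, N6, O8, C9 and O7, with a carbonyl group on C9 and the thiophene joined to C3 through C1. C1-N6 forms, while C1-C3, N6-O8 and C9-O7 break. So the thiophene ends up on N6, and C3 stays bonded to N6 and O7. C3-O7 rises to a double bond on the way to the isocyanate, and O8-C9 rises to a double bond on the way to carbon dioxide.

The step drawn here, read from left to right, is a loss of carbon dioxide from a dioxazolone to an isocyanate (the Lossen type).

Now the calculation. The saddle point carries a single imaginary frequency of 431i cm-1. A convention for these notes, before any energy: unless the sentence names something else, read every energy as electronic energy at ωB97M-V/def2-TZVP on geometries from B3LYP-D3(BJ)/def2-SVP in the gas phase and every barrier as measured from the reactant at its lowest located minimum.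

How high is the climb? The calculation gives a barrier that comes to 44.0 kcal/mol above the reactant at its lowest located minimum, in electronic energy at ωB97M-V/def2-TZVP//B3LYP-D3(BJ)/def2-SVP in the gas phase. The blind forecast of 32.0 kcal/mol for the barrier in electronic energy above the reactant at its lowest located minimum at ωB97M-V/def2-TZVP//B3LYP-D3(BJ)/def2-SVP in the gas phase proved 12.0 kcal/mol too low. The far end of the path comes with a -35.0 kcal/mol reaction energy between the separate, relaxed molecules of the two sides, in electronic energy at ωB97M-V/def2-TZVP//B3LYP-D3(BJ)/def2-SVP in the gas phase.

Now the geometry, starting from the reactant, which has C1-C3 at 1.44 Å at the reactant end of the path, N6-O8 at 1.41 Å and C9-O7 at 1.38 Å. Moving to the transition state, the forming bond shows C1-N6 at 2.10 Å at the transition state. The forecast of 2.05 Å for C1-N6 proved 0.05 Å too short, which counts as a hit. For comparison, the isocyanate carries C1-N6 at 1.37 Å at the product end of the path.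

Back at the transition state, the optimised structure has C9-O7 at 2.02 Å at the transition state. The forecast of 1.55 Å for C9-O7 proved 0.47 Å too short. The remaining two bonds stand with N6-O8 at 1.95 Å and C1-C3 at 1.50 Å.

Turning to the bonding itself, the bond orders are of Wiberg's kind, in the IAO basis and the charges are IAO charges, at B3LYP-D3(BJ)/def2-SVP. The forming bond has a C1-N6 bond order of 0.21 at the transition state, and the bond to the old ring carbon has a C1-C3 bond order of 0.90. Inside the ring, the bond order of N6-O8 at the transition state, 0.34, is larger than that of C9-O7, 0.26. The bonds headed for double-bond status show a C3-O7 bond order of 1.46 at the transition state and an O8-C9 bond order of 1.64.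

The ring oxygens are worth a note. One of them goes from O7 with a charge of -0.30 e at the reactant end of the path to O7 with a charge of -0.45 e at the transition state. The other goes from O8 with a charge of -0.21 e at the reactant end of the path to O8 with a charge of -0.32 e at the transition state.

Next, the motion across the saddle point. Here, of the stretching of the four forming and breaking bonds in the imaginary mode, N6-O8 makes up 42%. Likewise, of the stretching of the four forming and breaking bonds in the imaginary mode, C9-O7 makes up 38%.

How far has each bond come? N6-O8 stands at 66% of its change in bond order at the transition state, and C9-O7 stands at 73% of its change in bond order. C1-N6 stands at 18% of its change in bond order, and C1-C3 stands at 18% of its change in bond order. The path has a single stage. On average the four forming and breaking bonds stand at 44% of their change in bond order at the transition state. The blind forecast that the transition state would be central holds: this is a central transition state.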